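`CC/[CH:3]=[N+:7](/C)[CH2-:6].CC(C)[C:8]#[CH:9]`

Exam question: what does putting an acetyl group in place of the ethyl group on C3 do to this ring-forming addition, and what differs at its transition state?

Both reactions use the same partner, `CC(C)[C:8]#[CH:9]`, whose C9-C8 triple bond ends as a double bond in the product. Both keep the methyl group on N7, the formal negative charge on C6 and the formal positive charge on N7. In both, C3-C9 forms and C6-C8 forms, and the product ring holds five atoms: C3, N7, C6, C8 and C9. C3-N7 is drawn double in the reactant and single in the product.

The ethyl member is drawn as `CC/[CH:3]=[N+:7](/C)[CH2-:6].CC(C)[C:8]#[CH:9]>>CC[C@H:3]1[N:7](C)[CH2:6][C:8](C(C)C)=[CH:9]1`. The acetyl member starts from `C/[N+:7]([CH2-:6])=[CH:3]/[C:4](C)=O` and ends in `C[C:4](=O)[C@@H:3]1[CH:9]=[C:8](C(C)C)[CH2:6][N:7]1C`, its acetyl group joined to C3 through the carbonyl carbon C4. C3 is a reacting atom: it receives the new bond to C9, and the varied group stands directly on it.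

How high is the barrier in each member? How is charge spread over the reacting carbons at each transition state? How far and how evenly have the two new bonds come, and where does each reaction end?

The setting, unless another is named: electronic energy, ωB97M-V/def2-TZVP//B3LYP-D3(BJ)/def2-SVP, the gas phase, with a barrier measured from the separated molecules. In the calculation, from the acetyl member to the ethyl member the barrier in electronic energy above the separated molecules at ωB97M-V/def2-TZVP//B3LYP-D3(BJ)/def2-SVP in the gas phase goes down by 4.5 kcal/mol, from 7.2 kcal/mol to 2.7 kcal/mol.

Now the two transition states. In the ethyl member the reacting atoms form a ring of five atoms. In the acetyl member the transition state is s-cis, with the oxygen of the carbonyl group on C3 on the same side of its bond to C3 as the double bond C3-N7. Bond orders are Wiberg bond orders in the IAO basis and charges are IAO charges, at B3LYP-D3(BJ)/def2-SVP. For the pair, the transition state is early in both members.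

The varied group stands on C3. The bond to ask about next is C3-C9. At the ends of that bond, the charge on C3 at the transition state of the acetyl member, -0.19 e, is more negative than that at the transition state of the ethyl member, -0.13 e, and the charge on C9 at the transition state of the ethyl member, -0.28 e, is more negative than that at the transition state of the acetyl member, -0.25 e. The other new bond is C6-C8. At its ends, the charge on C6 at the transition state of the ethyl member, -0.33 e, is more negative than that at the transition state of the acetyl member, -0.21 e, while the charge on C8 at the transition state of the acetyl member, -0.06 e, and that at the transition state of the ethyl member, -0.07 e, are about the same.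

How far have the new bonds come? The two forming bonds have made 19% of their change in bond order on average at the transition state of the ethyl member, and the two forming bonds have made 24% of their change in bond order on average at the transition state of the acetyl member. How evenly do they change? The synchronicity at the transition state of the ethyl member, 0.99, is larger than that at the transition state of the acetyl member, 0.84, and at the transition state of the ethyl member, C3-C9 and C6-C8 are about equally far along.

Where does each reaction end? The reaction energy in electronic energy between the separate, relaxed molecules of the two sides at ωB97M-V/def2-TZVP//B3LYP-D3(BJ)/def2-SVP in the gas phase for the acetyl member, -70.8 kcal/mol, is higher than that for the ethyl member, -85.5 kcal/mol.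

The geometry calculation carries barriers of its own: the barrier in electronic energy above the separated molecules at B3LYP-D3(BJ)/def2-SVP in the gas phase for the ethyl member, -0.3 kcal/mol, is lower than that for the acetyl member, 4.1 kcal/mol.

Which charge goes with the barrier in this pair?

In this pair the lower barrier in electronic energy above the separated molecules at ωB97M-V/def2-TZVP//B3LYP-D3(BJ)/def2-SVP in the gas phase goes with the more negative charge on C6 at the transition state.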